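At the reactant end of the path there are two separate molecules, each with its bonds as drawn on the left of this scheme: `C[c:9]1[n:8][n:10][cH:4][n:2][n:5]1.CC[C:7](C(=O)OC)=[CH2:3]>>CC[C@@:7]1(C(=O)OC)[C@H:4]2[N:10]=[N:8][C@:9](C)([N:5]=[N:2]2)[CH2:3]1`. One partner is a six-membered ring of four nitrogen atoms and two carbon atoms. Its nitrogen atoms stand in two adjacent pairs, and its two carbon atoms lie opposite each other across the ring. C9 carries a methyl group and is bonded to N8 and N5; C4 carries a hydrogen and is bonded to N10 and N2. The other partner is an alkene: C3 is a methylene end, and C7 carries an ethyl group and the methyl ester group. On the right of the scheme C9 is bonded to C3 and C4 to C7, so two bonds form. C9 and C4 are then joined by three bridges of two atoms each: N8 and N10, N5 and N2, C3 and C7. C7 then has four carbon neighbours: the ethyl group, the ester group, C3 and C4. C3-C7 drops to a single bond. N8-N10 and N5-N2 each rise to a double bond, while C9-N8, C9-N5, N2-C4 and N10-C4 each drop to a single bond. As drawn, from left to right, this step is a Diels-Alder reaction of an azine with an alkene.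

As for energies, barriers are counted from the complex of the two partners; unless something else is named they are given in electronic energy, in the gas phase, at B3LYP-D3(BJ)/def2-SVP. Throughout, by bond order is meant the Wiberg bond order in the IAO basis. The distances to read along the path are those between C9 and C3 and between C4 and C7, the pairs that the drawn product joins. At 1% of the stretch of the path in which the bonds change the electronic energy at B3LYP-D3(BJ)/def2-SVP in the gas phase is 7.7 kcal/mol above the complex of the two partners, with C9-C3 at 2.62 Å (bond order 0.05), C4-C7 at 2.73 Å (0.04). Where does the transition state lie on this path? The transition state lies at 55% of the stretch of the path in which the bonds change. How high does it stand? The climb comes out as a 19.2 kcal/mol barrier in electronic energy above the complex of the two partners at B3LYP-D3(BJ)/def2-SVP in the gas phase, beside a 19.8 kcal/mol barrier in electronic energy above the complex of the two partners at ωB97M-V/def2-TZVP//B3LYP-D3(BJ)/def2-SVP in the gas phase. How far have the two forming bonds come in bond order there? The two forming bonds have made 42% of their change in bond order at the transition state, on average: by that measure (under 40% early, over 60% late) it is central; where it lies on the way, in per cent of the stretch, is another measure. The path runs in one stage. The transition state is the next place to read C9-C3 and C4-C7. At 55% of the stretch of the path in which the bonds change the electronic energy at B3LYP-D3(BJ)/def2-SVP in the gas phase is 19.2 kcal/mol above the complex of the two partners, with C9-C3 at 2.06 Å (bond order 0.43), C4-C7 at 2.19 Å (0.34). At 55% of that stretch the path is not yet at its end: the energy there lies 27.9 kcal/mol above the minimum at the product end of the path. The calculation gives a reaction energy in electronic energy between the minima at the two ends of the path at B3LYP-D3(BJ)/def2-SVP in the gas phase that comes to -8.7 kcal/mol. For steps of this kind the more reliable ωB97M-V/def2-TZVP puts the reaction energy about 6 kcal/mol lower than B3LYP-D3(BJ)/def2-SVP does, which would make it about -15 kcal/mol for this step.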